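The drawing `C1[CH:6]=[CH:4][CH:2]=[CH:9]1.[CH2:5]=[S:8]>>C1[C@H:6]2[CH:4]=[CH:2][C@@H:9]1[S:8][CH2:5]2` places one hydrogen on each of C6 and C9, with an unlabelled ring methylene group joining those two carbons; C5 carries two hydrogens, and S8 carries none.

As drawn, from left to right, this step is a hetero-Diels-Alder reaction of a diene with a thiocarbonyl compound.

On the left stand cyclopentadiene, `[CH:4]1=[CH:6]C[CH:9]=[CH:2]1`, a five-membered carbon ring with double bonds between C6 and C4 and between C2 and C9, and thioformaldehyde, `[CH2:5]=[S:8]`, with a double bond between C5 and S8. On the right stands one bicyclic sulfide, `[CH:4]1=[CH:2][C@H:9]2C[C@@H:6]1[CH2:5][S:8]2`. Two bonds form, C6-C5 and C9-S8, and no bond breaks. C5-S8, C6-C4 and C2-C9 each drops to a single bond, and C4-C2 rises to a double bond. The new six-membered ring runs C6, C4, C2, C9, S8, C5, and the unlabelled methylene group bridges C6 and C9. S8 now links C5 and C9, and C6 and C9 are drawn as stereocentres.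

Each reaction energy is taken between the separate, relaxed molecules of the two sides; both levels are run on one set of geometries, from B3LYP-D3(BJ)/def2-SVP; all energies are electronic energies in the gas phase.

From B3LYP/def2-SVP to B3LYP-D3(BJ)/def2-SVP this step's reaction energy goes from -27.5 kcal/mol to -34.7 kcal/mol: a shift of -7.2 kcal/mol.

Over 160 counted steps of this class, the shift has its median at -11.5 kcal/mol; -14.2 kcal/mol to -7.9 kcal/mol holds eight of ten; this step, one of those counted, lies over that span.

For a further step of this class, the class's rule gives that step's reaction energy at B3LYP-D3(BJ)/def2-SVP as the one at B3LYP/def2-SVP less 11.5 kcal/mol, with a margin of 3.6 kcal/mol (how far that span reaches from its median); the margin tells how well the one level can stand in for the other in this class, not how accurate either is.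

Worked on this step, -27.5 kcal/mol less 11.5 kcal/mol makes -39.0 kcal/mol, where B3LYP-D3(BJ)/def2-SVP gives -34.7 kcal/mol, 4.3 kcal/mol away, outside the margin; if the 11.5 kcal/mol is left out, the gap comes to 7.2 kcal/mol.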